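Two bonds have to break in `CC[C@@H]1[C@@H]([N+](=O)[O-])[C@@H:3]2[CH:1]=[CH:2][C@H:4]1[C:5](=O)[O:8]2>>O=[C:5]=[O:8].CC[C@@H]1[C@@H]([N+](=O)[O-])[CH:3]=[CH:1][CH:2]=[CH:4]1`: C4-C5 and C3-O8. The bridge of C5 and O8 spans C3 and C4 of a six-membered carbon ring. The carbon next to C3 bears the nitro group, and the carbon next to C4 bears the ethyl group. C5 keeps its carbonyl oxygen, and O8 becomes the second oxygen of the carbon dioxide, where O8-C5 rises to a double bond. In the ring, C2-C1 drops to a single bond, while C4-C2 and C1-C3 each rise to a double bond. The ethyl and nitro groups stay on their carbons.

As drawn, from left to right, this step is a retro-Diels-Alder loss of carbon dioxide from the bicyclic adduct of a 2-pyrone and an alkene.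

The saddle point of this step and the minima on both sides were optimised at B3LYP-D3(BJ)/def2-SVP. Every other level below is a single point on those geometries. Two things are open at this stage. How high does the saddle point stand above the reactant, and how far does that number differ from level to level?

Barriers are counted from the reactant at its lowest located minimum; unless something else is named they are given in electronic energy, in the gas phase, at B3LYP-D3(BJ)/def2-SVP. For the barrier, the calculation gives a barrier of 32.3 kcal/mol at B3LYP-D3(BJ)/def2-SVP in the gas phase, in electronic energy, above the reactant at its lowest located minimum. For the step as a whole, it has a reaction energy of -4.7 kcal/mol at B3LYP-D3(BJ)/def2-SVP in the gas phase, in electronic energy, between the separate, relaxed molecules of the two sides.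

What does ωB97M-V/def2-TZVP make of the same saddle point and the same minima? Single points on those structures yield a barrier of 39.5 kcal/mol at ωB97M-V/def2-TZVP//B3LYP-D3(BJ)/def2-SVP in the gas phase, in electronic energy, above the reactant at its lowest located minimum. Between the two sides of the step stands a reaction energy of -2.9 kcal/mol at ωB97M-V/def2-TZVP//B3LYP-D3(BJ)/def2-SVP in the gas phase, in electronic energy, between the separate, relaxed molecules of the two sides. Going from B3LYP-D3(BJ)/def2-SVP to ωB97M-V/def2-TZVP//B3LYP-D3(BJ)/def2-SVP, in electronic energy in the gas phase, raises the barrier, counted from the reactant at its lowest located minimum, by 7.2 kcal/mol.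

The basis set can stay while a second functional is put to the same structures. What comes out at ωB97X-D/def2-TZVP? For the saddle point, this single point yields a barrier of 37.8 kcal/mol at ωB97X-D/def2-TZVP//B3LYP-D3(BJ)/def2-SVP in the gas phase, in electronic energy, above the reactant at its lowest located minimum. For the two sides of the step, it has a reaction energy of -7.2 kcal/mol at ωB97X-D/def2-TZVP//B3LYP-D3(BJ)/def2-SVP in the gas phase, in electronic energy, between the separate, relaxed molecules of the two sides. Going from B3LYP-D3(BJ)/def2-SVP to ωB97X-D/def2-TZVP//B3LYP-D3(BJ)/def2-SVP, in electronic energy in the gas phase, raises the barrier, counted from the reactant at its lowest located minimum, by 5.5 kcal/mol.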